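As drawn, `O=[C:8]=[CH2:7].FC(F)(F)C=[C:9]=[O:5]>>O=[C:8]1[CH2:7]/[C:9](=C\C(F)(F)F)[O:5]1` sets a methylene end, C7, next to C8 in one ketene, and in the other a carbon holding one hydrogen and a trifluoromethyl group next to C9.

As drawn, from left to right, this step is a [2+2] cycloaddition of two ketenes to a 4-alkylidene beta-lactone (the diketene type).

The left side holds two molecules: `[CH2:7]=[C:8]=O`, the parent ketene, in which C7 and C8 share a double bond and C8 also bears a terminal oxygen, and `[O:5]=[C:9]=CC(F)(F)F`, trifluoromethylketene, in which C9 and O5 share a double bond. The right side holds one molecule, `O=[C:8]1[CH2:7]/[C:9](=C\C(F)(F)F)[O:5]1`, with a four-membered ring of C7, C8, O5 and C9. Two bonds are new there. C7-C9 forms between the methylene carbon of the parent ketene and the central carbon of trifluoromethylketene. C8-O5 forms between the central carbon of the parent ketene and the oxygen of trifluoromethylketene. No bond is lost outright: C7-C8 drops to a single bond, and C9-O5 drops to a single bond. O5 ends as the ring oxygen, and the oxygen on C8 is the carbonyl oxygen of the lactone, outside the ring. The carbon with the trifluoromethyl group also lies outside the ring, double-bonded to C9, and the product is drawn with that group on the same side of this double bond as C7, across from O5.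

A single level serves throughout, B3LYP-D3(BJ)/def2-SVP in the gas phase, for geometries and harmonic frequencies too; the class is one in which two molecules become one; for both reaction energies the reactant side's energy is taken off the product side's: a difference between the separate, relaxed molecules of the two sides; free energies are for ideal gases at 298.15 K, each species at 1 atm. The correction of this step is +17.2 kcal/mol: its reaction energy is -28.7 kcal/mol in electronic energy and -11.5 kcal/mol in free energy. The entropy term alone comes to +13.5 kcal/mol: the product is one molecule where two moved and turned freely, and that motion is now vibration; the remaining +3.7 kcal/mol of the correction comes from zero-point energy and thermal enthalpy. Class aside, over 22,021 computed steps in which two molecules become one, none larger than 28 non-hydrogen atoms, the middle one of the corrections is +18.1 kcal/mol; four in five stay between +16.1 kcal/mol and +19.7 kcal/mol; a step of an unknown class can go by this: add 18.1 kcal/mol to its electronic reaction energy, give or take 2.0 kcal/mol. That margin comes from the classes counted, most of them cycloadditions, and does not hold for every class: many steps that join two molecules add only about 15 kcal/mol. Counting this class alone, 134 steps give a median correction of +17.4 kcal/mol, four in five between +16.9 kcal/mol and +18.1 kcal/mol; the step told here stands inside that range. For a further step of the class: add 17.4 kcal/mol to its electronic reaction energy to obtain the one in free energy; margin 0.7 kcal/mol, that range's farthest reach from its median; the two margins come from how far the corrections scatter; the error of the level itself is in neither. On this step, by the count of molecules alone, -28.7 kcal/mol plus 18.1 kcal/mol gives -10.6 kcal/mol, 0.9 kcal/mol from the computed -11.5 kcal/mol: inside the count's margin of 2.0 kcal/mol. Worked with the class's median, -28.7 kcal/mol plus 17.4 kcal/mol comes to -11.3 kcal/mol, 0.2 kcal/mol from the computed -11.5 kcal/mol, inside the class's margin of 0.7 kcal/mol; of the two the class's rule lands nearer.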